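`[H]/[N:9]=[C:8]([O:2]C)/[CH:4]=[C:7](/C)N`

C7-O2 and C8-O2 are the bonds to make and break in `[H]/[N:9]=[C:8]([O:2]C)/[CH:4]=[C:7](/C)N>>C[O:2][C:7](C)(N)[CH:4]=[C:8]=[NH:9]`. The steps classed with this one are steps that start from one molecule, taken from two public data sets and computed anew; they share one pattern of bonds with it: a carbon-oxygen bond forms, a carbon-oxygen bond breaks, a carbon-carbon single bond becomes a double bond and a carbon-carbon double bond becomes a single bond. The class takes in which changing bonds share an atom and leaves out all else in a structure; in size the members go up to 10 non-hydrogen atoms. The reactant is one open-chain molecule with a backbone of four carbons: a methyl carbon, C7, C4 and C8. C8 carries a methoxy group through O2 and is joined to N9 by a double bond, and N9 bears one hydrogen. C4 stands between the two substituted carbons and bears one hydrogen, with a double bond to C7 and a single bond to C8. C7 bears a methyl group and an amino group. The methoxy group changes carbon in this step: C7-O2 forms and C8-O2 breaks. C7-C4 drops to a single bond, and C8-C4 rises to a double bond. At the saddle point, four of the five labelled atoms form a ring, and the other labelled atom lies outside it. The product is again one open-chain molecule, a ketenimine. C7 now bears four single bonds, to the methoxy oxygen O2, the methyl group, the amino group and C4. C8 now bears no oxygen and has double bonds to both C4 and N9. Barriers from the minimum at the reactant end of the path, in electronic energy, in the gas phase, on geometries optimised at B3LYP-D3(BJ)/def2-SVP. -1.4 kcal/mol: by so much this step's barrier moves from B3LYP/def2-SVP, 59.8 kcal/mol, to B3LYP-D3(BJ)/def2-SVP, 58.4 kcal/mol. Eight of ten of the 302 steps of its class computed alike show a move between -1.1 kcal/mol and +0.2 kcal/mol, with a median of -0.4 kcal/mol: this step lies under the lower end of that span. In the median the class hardly moves, by -0.4 kcal/mol: what matters is the allowance; for a next step computed alike expect the barrier at B3LYP-D3(BJ)/def2-SVP within 0.7 kcal/mol of its barrier at B3LYP/def2-SVP plus the class's median: eight of ten or more of the counted steps lay inside. Left as it stands, this step's 59.8 kcal/mol at B3LYP/def2-SVP lies 1.4 kcal/mol from its barrier at B3LYP-D3(BJ)/def2-SVP; with the median added the sum reads 59.4 kcal/mol and misses by 1.0 kcal/mol: outside the allowance. This step is itself among the 302 steps counted.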